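The forecaster thought about this drawing before anything else. The drawing is `CC[B:1](CC)[CH2:6]/[CH:7]=[CH:2]/c1ccoc1>>CC[B:1](CC)[C@@H:2](c1ccoc1)[CH:7]=[CH2:6]`.

The step drawn here, read from left to right, is a 1,3-borotropic shift of an allylboron compound.

I read the left side. B1 carries two ethyl groups and is bonded to C6, a methylene carbon. C6 is joined to C7, and C7 is double-bonded to C2. C2 carries a furan ring, a ring of five atoms with one oxygen. I read the right side. B1 now sits on C2, and C2 still carries the furan ring. C7 and C6 form a terminal double bond. So B1-C2 forms and B1-C6 breaks. C7-C2 drops to a single bond, and C6-C7 rises to a double bond.

Now I retrace the reasoning from the structures alone. The forecaster pictured boron sliding across the allyl unit through a cyclic arrangement. It thought the empty p orbital on boron would allow this slide. It reasoned that boron would stay partly bonded to C6 and C2 in the same moment. The forecaster inferred that such a shift should be intrinsically easy. The forecaster then turned to the furan ring. In the forecaster's view, conjugation between the ring and the double bond would stabilize the reactant. The product was expected to give up that conjugation. The forecaster concluded that the step should be uphill. It argued that the lost conjugation should raise the cost of the barrier. It reasoned that the transition state should resemble the product more than the reactant and should lie late. It expected B1-C2 to be the shorter of the two changing bonds at that point.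

I write those claims down and go to the calculation, one item at a time. Energy comes next. Unless something else is named, an energy here is an electronic energy at ωB97M-V/def2-TZVP on geometries from B3LYP-D3(BJ)/def2-SVP in the gas phase, and a barrier is counted from the reactant at its lowest located minimum.

I compare the two ends of the step. Between reactant and product the calculation finds a 4.5 kcal/mol reaction energy in electronic energy between the separate, relaxed molecules of the two sides at ωB97M-V/def2-TZVP//B3LYP-D3(BJ)/def2-SVP in the gas phase.

Now the height of the path. The climb comes out as a barrier of 13.0 kcal/mol in electronic energy above the reactant at its lowest located minimum at ωB97M-V/def2-TZVP//B3LYP-D3(BJ)/def2-SVP in the gas phase. The blind forecast of 16.0 kcal/mol for the barrier in electronic energy above the reactant at its lowest located minimum at ωB97M-V/def2-TZVP//B3LYP-D3(BJ)/def2-SVP in the gas phase was 3.0 kcal/mol too high.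

Next I take the breaking bond. I start from B1-C6 at 1.59 Å at the reactant end of the path. The saddle point has B1-C6 at 1.94 Å at the transition state. The forecast of 2.20 Å for B1-C6 was 0.26 Å too long.

Now the bond being made. The target is B1-C2 at 1.60 Å at the product end of the path. The optimised saddle point has B1-C2 at 1.76 Å at the transition state. The forecast of 2.05 Å for B1-C2 was 0.29 Å too long.

Lengths alone leave me with one question. How far has each bond come? By bond order is meant the Wiberg bond order in the IAO basis, by charge the IAO charge, at B3LYP-D3(BJ)/def2-SVP.

I begin with the two bonds to boron. The saddle point shows a B1-C2 bond order of 0.63 at the transition state and a B1-C6 bond order of 0.49. I move to the carbon chain. There the same structure has a C6-C7 bond order of 1.38 and a C7-C2 bond order of 1.16.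

Then the charges, each beside its starting value. On boron I read B1 with a charge of 0.34 e at the reactant end of the path and B1 with a charge of 0.19 e at the transition state. For the methylene end I read C6 with a charge of -0.38 e at the reactant end of the path and C6 with a charge of -0.29 e at the transition state. For the carbon with the furan ring the computed values are C2 with a charge of -0.15 e at the reactant end of the path and C2 with a charge of -0.19 e at the transition state.

Back to the two bonds that are drawn as changing. B1-C2 has covered 67% of the way to its product bond order. B1-C6 has covered 52% of the way to its product bond order. On average the two forming and breaking bonds stand at 60% of their change in bond order. At the transition state, B1-C6 is less advanced than B1-C2. The pair comes with a synchronicity of 0.87 at the transition state.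

That leaves the position of the saddle point along the path. The blind forecast that the transition state would be late does not hold: the transition state is central.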